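Student: How high is the barrier for losing methane from `CC/N=C/OC`, and how does the number depend on the level at which it is evaluated?

Tutor: Let us begin with the drawn structure, `CO/C=[N:3]/[CH2:8][CH3:6]`. The nitrogen N3 is doubly bonded to a carbon that carries a methoxy group, and on its other side it holds C8. That carbon C8 bears the hydrogen H8 and the methyl carbon C6, so the two atoms that end up in methane are both attached to one and the same carbon, next to the nitrogen.

Now look at the products, `COC=[N+:3]=[CH-:8]` and `[CH4:6]`. To reach them, C8-H8 breaks and C6-C8 breaks, while C6-H8 forms. In the drawing, C8 is left with a formal negative charge and N3 with a formal positive one, and C8-N3 rises to a double bond. At the saddle point, C8, H8 and C6 make up a ring of three atoms, and the bond C8-N3 lies outside that ring.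

Two bonds on one carbon are given up and one new bond is made, and the fragment left over is drawn with separated charges. How high is the climb to such a saddle point? Where does the product side lie relative to the reactant? And what do other levels say for the structures once they have been found?

A convention is needed for the energies: the level is B3LYP-D3(BJ)/def2-SVP in the gas phase and the energies are given in electronic energy, unless something else is named; a barrier is counted from the minimum at the reactant end of the path. The climb comes out as a barrier of 80.4 kcal/mol in electronic energy above the minimum at the reactant end of the path at B3LYP-D3(BJ)/def2-SVP in the gas phase. For the two ends of the path the calculation finds a reaction energy in electronic energy between the minima at the two ends of the path at B3LYP-D3(BJ)/def2-SVP in the gas phase that comes to 55.2 kcal/mol.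

Next, the level of the same name without the dispersion term. Here set against B3LYP-D3(BJ)/def2-SVP, B3LYP/def2-SVP//B3LYP-D3(BJ)/def2-SVP moves the barrier, counted from the minimum at the reactant end of the path, by 0.1 kcal/mol, which counts as about the same, both in electronic energy in the gas phase. The two ends of the path are separated by a reaction energy in electronic energy between the minima at the two ends of the path at B3LYP/def2-SVP//B3LYP-D3(BJ)/def2-SVP in the gas phase that comes to 54.7 kcal/mol.

Then come the two levels with the triple-zeta basis set. For one of them, set against B3LYP-D3(BJ)/def2-SVP, M06-2X/def2-TZVP//B3LYP-D3(BJ)/def2-SVP raises the barrier, counted from the minimum at the reactant end of the path, by 7.1 kcal/mol, both in electronic energy in the gas phase. Its single points yield a reaction energy in electronic energy between the minima at the two ends of the path at M06-2X/def2-TZVP//B3LYP-D3(BJ)/def2-SVP in the gas phase that comes to 58.2 kcal/mol. For the other, set against B3LYP-D3(BJ)/def2-SVP, ωB97M-V/def2-TZVP//B3LYP-D3(BJ)/def2-SVP raises the barrier, counted from the minimum at the reactant end of the path, by 7.3 kcal/mol, both in electronic energy in the gas phase. It comes with a reaction energy in electronic energy between the minima at the two ends of the path at ωB97M-V/def2-TZVP//B3LYP-D3(BJ)/def2-SVP in the gas phase that comes to 58.8 kcal/mol.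

Placed side by side for your notes: keeping the structures of the saddle point and of the minima on both sides as B3LYP-D3(BJ)/def2-SVP gave them, the barrier in electronic energy above the minimum at the reactant end of the path in the gas phase is 80.4 kcal/mol at B3LYP-D3(BJ)/def2-SVP, 80.3 kcal/mol at B3LYP/def2-SVP, 87.5 kcal/mol at M06-2X/def2-TZVP and 87.7 kcal/mol at ωB97M-V/def2-TZVP.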